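Which bonds change in the step `CO[C:3](=O)[C@@:1]1(C)[CH:4]=[CH:9][CH:6]=[CH:5]1>>CO[C:3](=O)[C@@H:4]1[C:1](C)=[CH:5][CH:6]=[CH:9]1`, and how high is its barrier? C3-C4 has to form and C3-C1 has to break. The step drawn here, read from left to right, is a [1,5]-sigmatropic shift of an acyl group around a cyclopentadiene ring.

The reactant is a methyl ester of a cyclopentadiene, a five-membered carbon ring whose atoms run C1, C4, C9, C6, C5. C1 is the one saturated ring atom. Its four neighbours are all carbon: the methyl group, C3 of the ester group, and the ring atoms C4 and C5. It carries a stereo mark as drawn but is not a stereocentre, since only the labels tell its two ring branches apart. C3 is the carbonyl carbon of the ester group; it bears a doubly bonded oxygen and the methoxy group, and it keeps both in the step. The two ring double bonds of the reactant lie between C4 and C9 and between C6 and C5, and each of these four ring atoms bears one hydrogen.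

The migrating ester group travels from C1 to its ring neighbour C4 as a whole. The ring bonds change with it: C1-C5 rises to a double bond, C9-C6 rises to a double bond, C4-C9 drops to a single bond, and C6-C5 drops to a single bond. The methyl group stays on C1, and no hydrogen changes its carbon.

The product `CO[C:3](=O)[C@H:4]1[CH:9]=[CH:6][CH:5]=[C:1]1C` is an isomer of the reactant with its stereocentre at C4, which now bears the ester group and its hydrogen between the ring atoms C1 and C9, while C1 is a doubly bonded ring carbon bearing the methyl group.

The geometries come from B3LYP-D3(BJ)/def2-SVP; the barriers, electronic energies in the gas phase, count from the reactant at its lowest located minimum. The barrier of this step: 27.9 kcal/mol at B3LYP-D3(BJ)/def2-SVP; 29.0 kcal/mol at B3LYP-D3(BJ)/def2-TZVP; the move, +1.1 kcal/mol. Its class, 136 steps computed alike, has a median of +0.3 kcal/mol for that change, with eight of ten from -0.4 kcal/mol to +0.8 kcal/mol: this step lies over the upper end of that span. Between B3LYP-D3(BJ)/def2-SVP and B3LYP-D3(BJ)/def2-TZVP the class's median move is small, +0.3 kcal/mol: on a next step of this class computed alike it is the allowance that counts: 0.7 kcal/mol around the barrier at B3LYP-D3(BJ)/def2-SVP with the median added, as in eight of ten or more of these steps. On this step itself 27.9 kcal/mol with the median added gives 28.2 kcal/mol, 0.8 kcal/mol from the 29.0 kcal/mol at B3LYP-D3(BJ)/def2-TZVP: outside that allowance; with nothing added the two barriers lie 1.1 kcal/mol apart; this step is one of the 136 steps counted.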